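`C[S@:3](=O)[O:4][CH2:6][C:2](Cc1ccccc1)=[CH2:7]>>C[S:3](=O)([CH2:7][C:2](Cc1ccccc1)=[CH2:6])=[O:4]`

`C[Si](C)(C)[C:2](=[CH2:7])[CH2:6][O:4][S@@:3](C)=O>>C[Si](C)(C)[C:2]([CH2:7][S:3](C)(=O)=[O:4])=[CH2:6]`

Each of the two reactions drawn here, read from left to right, is a [2,3] rearrangement of an allyl sulfinate to an allyl sulfone.

Same in both: a methyl group sits on sulfur S3, which carries one oxo oxygen and is joined through O4 to an allyl unit of three carbons. C6 is the methylene bound to O4, and C7 is the terminal methylene of the double bond. In the benzyl member and the trimethylsilyl member alike, C7-S3 forms and C6-O4 breaks, in the same step. C7-C2 drops to a single bond, C2-C6 rises to a double bond, and O4-S3 rises to a double bond. The reacting atoms S3, O4, C6, C2 and C7 form a ring of five atoms at the transition state.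

The one group that is changed sits on C2. The benzyl member has a benzyl group there, its methylene joining C2 to the phenyl ring; the trimethylsilyl member has a trimethylsilyl group, its silicon bonded directly to C2. C2 is the middle carbon of the allyl unit: it neither gains nor loses a bond as drawn, and it stands next to C6 and C7. Each product is an allyl methyl sulfone: S3 carries the methyl group, two oxo oxygens and C7, and C6 is the terminal methylene of the new double bond.

The geometries come from B3LYP-D3(BJ)/def2-SVP for both kinds of energy, the harmonic frequencies from the same level; no lower barrier is named where the two lie within 1.0 kcal/mol; both members' barriers are counted from the reactant at its lowest located minimum; every barrier below is computed at B3LYP-D3(BJ)/def2-SVP in the gas phase; a free energy here means 298.15 K and an ideal gas at 1 atm for every molecule.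

For the benzyl member the barrier in electronic energy is 36.3 kcal/mol, for the trimethylsilyl member it is 33.7 kcal/mol: the two lie 2.6 kcal/mol apart, and the trimethylsilyl member has the lower barrier.

The barriers in free energy are 35.8 kcal/mol for the benzyl member and 33.5 kcal/mol for the trimethylsilyl member: the two lie 2.3 kcal/mol apart, and the trimethylsilyl member has the lower barrier.

The benzyl member's barrier moves by -0.5 kcal/mol from electronic energy to free energy, the trimethylsilyl member's by -0.2 kcal/mol; the gap between the two, counted as the trimethylsilyl member's barrier less the benzyl member's, changes from -2.6 kcal/mol to -2.3 kcal/mol, by 0.3 kcal/mol.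

Taking the counted pairs of the class together, 69 pairs of 54 reactions, the same change of the kind of energy moves a barrier by 0.6 kcal/mol in the median and a pair's gap by 0.7 kcal/mol, sizes without sign; eight of ten gaps move by 1.3 kcal/mol or less; taken over the 43 pairs whose gap is called in electronic energy: the same order in free energy in 26, the other order in none, too close to call in 17; the class's count takes in this pair too.

With a further pair of the class in view, the gap in electronic energy carries over to free energy as it is, within 1.3 kcal/mol in eight cases of ten; a barrier by itself moves by 0.6 kcal/mol in the median, no further than a gap (0.7 kcal/mol); what is counted is what the change of the kind of energy does to a pair's gap, not the error of the harmonic treatment.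

Worked on this pair: a move of 0.3 kcal/mol, within the allowance of 1.3 kcal/mol; the order of the two holds, with the trimethylsilyl member the lower in electronic energy as in free energy.

How often such an estimate holds was counted on some computed cases of the class; for further cases it may hold less often.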